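A: Start with what is drawn: `C[C:4](=[O:5])[N:6](C)[SiH2:8]C1CCCC1>>C/[C:4]([O:5][SiH2:8]C1CCCC1)=[N:6]\C`. C4 is a carbonyl carbon, doubly bonded to O5, and it carries a methyl group and N6. N6 carries a second methyl group and Si8. Si8 carries two hydrogens and a cyclopentyl group.

B: And the other member?

A: The other member is `C[C:4](=[O:5])[N:6](C)[SiH2:8]c1ccc(Cl)cc1`. A 4-chlorophenyl group stands on Si8 in place of the cyclopentyl group, and nothing else differs.

B: What has to happen to these molecules?

A: Si8-O5 forms and Si8-N6 breaks in the same step. N6-C4 rises to a double bond and C4-O5 drops to a single bond. The cyclopentyl member ends as `C/[N:6]=[C:4](\C)[O:5][SiH2:8]C1CCCC1`, with silicon on oxygen and a methyl group on the imine nitrogen. The varied group stands on Si8, the atom shared by the forming and the breaking bond.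

B: The group sits right on a reacting atom, then. What are the open questions? How high is the barrier in each member, does the group on Si8 shift it, and what does each transition state look like at the two bonds on Si8?

A: For the energies, unless the sentence names something else, read every energy as electronic energy at ωB97M-V/def2-TZVP on geometries from B3LYP-D3(BJ)/def2-SVP in the gas phase and every barrier as measured from the minimum at the reactant end of the path. From the cyclopentyl member to the 4-chlorophenyl member the barrier in electronic energy above the minimum at the reactant end of the path at ωB97M-V/def2-TZVP//B3LYP-D3(BJ)/def2-SVP in the gas phase goes down by 1.3 kcal/mol, from 13.2 kcal/mol to 11.9 kcal/mol.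

B: Now the saddle points. The new bond is the one to ask about next. How long is Si8-O5 in each?

A: The optimised structures show an Si8-O5 distance of 1.94 Å at the transition state of the cyclopentyl member and an Si8-O5 distance of 1.91 Å at the transition state of the 4-chlorophenyl member.

B: And the bond that breaks, Si8-N6, along with the charges on the atoms around it?

A: For the charges, by bond order is meant the Wiberg bond order in the IAO basis, by charge the IAO charge, at B3LYP-D3(BJ)/def2-SVP. On those points, the two members are about the same in the Si8-N6 distance, the charge on Si8, the charge on N6 and the charge on O5, all at the transition state.

B: Where does the saddle point stand along the path, and where does the step end?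

A: Along the path, the transition state is central in both members. For the end of the step, the reaction energy in electronic energy between the minima at the two ends of the path at ωB97M-V/def2-TZVP//B3LYP-D3(BJ)/def2-SVP in the gas phase for the cyclopentyl member, 4.8 kcal/mol, and that for the 4-chlorophenyl member, 3.9 kcal/mol, are about the same.

B: And the barriers from the stage at which the geometries were obtained?

A: The calculation comes to a 15.4 kcal/mol barrier in electronic energy above the minimum at the reactant end of the path at B3LYP-D3(BJ)/def2-SVP in the gas phase for the cyclopentyl member. Beside that stands a 14.3 kcal/mol barrier in electronic energy above the minimum at the reactant end of the path at B3LYP-D3(BJ)/def2-SVP in the gas phase for the 4-chlorophenyl member.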